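Notes to self, one step, labelled as drawn: `c12ccccc2n([C@@H]([CH:6]=[CH2:2])C)c(-c2cn(-c3ccccc3)nc2-c2ccc(OC)cc2)n1.c1cc([C:8]#[N+:5][O-:7])ccc1F>>c1c(F)ccc([C:8]2=[N:5][O:7][C@@H:6]([CH2:2]2)[C@H](n2c(nc3ccccc23)-c2c(-c3ccc(cc3)OC)nn(c2)-c2ccccc2)C)c1`.

The forecaster thought of this alkene as unactivated apart from a mild inductive pull from the allylic nitrogen. It reasoned that neither frontier interaction would be strongly favoured. The para fluorine should change the dipole very little. The main cost was expected to be bending the linear nitrile oxide and pyramidalising the two alkene carbons. Both new bonds should then be long at the transition state.

On the two distances, the forecaster expected the bond from C8 to the terminal carbon C2 to be the shorter one. It reasoned that carbon-carbon overlap would develop sooner there. It argued that the branched substituent on C6 would keep the bond from O7 to C6 longer.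

On the barrier, the forecaster assumed that the large substrate would bind the dipole through stacking and dipolar contacts. Some of that binding should be lost at the transition state, because the partners would have to adopt the required approach geometry at the vinyl group. That loss should add to the barrier, though the forecaster assumed that part of the contact would survive.

Now the calculation. The reaction is a cycloaddition of a nitrile oxide to a terminal alkene.

The atoms, read off the drawing: in the reactants C2 is the methylene end of the vinyl group, and C6 is bonded to the carbon bearing the methyl group. C8, N5 and O7 make up the nitrile oxide unit, with the fluorophenyl ring on C8. In the product C2-C8 and C6-O7 are new bonds.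

Both geometries and energies were produced by the neural network potential OrbMol v2. The potential approximates ωB97M-V with def2-TZVPD. Geometries and energies both include a correction from a small network trained on like steps at the potential's target DFT level.

Numbers mean gas-phase electronic energy, measured from the partners' complex.

Energies next. The step comes with a -44.7 kcal/mol reaction energy, between the path's two minima. For the climb itself the calculation gives a barrier of 19.8 kcal/mol. The blind guess of 17.0 kcal/mol for the barrier lies 2.8 kcal/mol under the calculated value. One conformer and arrangement of the partners was followed, and a lower one is not ruled out.

Now the bonds at the transition state. Charges and Wiberg bond orders are from GFN2-xTB. Among the bonds of the reactants, the saddle point has a C2-C6 bond order of 1.69 at the saddle point, with a C8-N5 bond order of 2.04 and an N5-O7 bond order of 1.38. The new bonds carry a C2-C8 bond order of 0.28 and a C6-O7 bond order of 0.19.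

A word on charge between the partners: the substrate has given up electron density at the transition state, and the fluorophenyl nitrile oxide has taken up electron density at the saddle point.

Last item for these notes, the distances. The new carbon-carbon bond shows C2-C8 at 1.51 Å at the product end and C2-C8 at 2.17 Å in the transition state. The guess of 2.24 Å for C2-C8 is 0.07 Å longer than the calculated value. For the carbon-oxygen bond the same two pictures give C6-O7 measuring 1.44 Å in the path's last minimum and C6-O7 at 2.28 Å at the saddle point. The forecast of 2.42 Å for C6-O7 is 0.14 Å longer than the calculated value.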